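`CC(C)/[CH:2]=[S+:3]/[O-:7].CC(C)[C:8]#[C:1]C`

Two bonds have to be made, C2-C8 and O7-C1, and in the same step C2-S3 drops to a single bond and C8-C1 drops to a double bond. S3-O7 is drawn as a single bond on both sides of the arrow. Drawn out on the bench notebook page, the job is to join a three-atom chain to a two-carbon unit, and every atom of both starting materials ends up in the product.

The three-atom chain comes from the sulfur compound, `CC(C)/[CH:2]=[S+:3]/[O-:7]`. Its carbon, C2, carries one hydrogen and an isopropyl group and is double-bonded to S3. S3 carries a formal positive charge and is bonded to O7, which carries a formal negative charge. As drawn, the isopropyl group stands trans to O7, which puts the hydrogen on C2 on the same side as O7. The chain therefore has carbon at one end, oxygen at the other and sulfur in the middle.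

The two-carbon unit is the triple bond of `C[C:1]#[C:8]C(C)C`. One of its carbons, C8, carries an isopropyl group, and the other, C1, carries a methyl group. Neither carbon bears a hydrogen.

The product is `C[C:1]1=[C:8](C(C)C)[C@@H:2](C(C)C)[S:3][O:7]1`, a five-membered ring. Going round it, the atoms run C2, S3, O7, C1, C8 and back to C2. Sulfur and oxygen are neighbours in the ring, and neither carries a formal charge or any group. C2 keeps its hydrogen and its isopropyl group, sits between S3 and C8, and is drawn as a stereocentre. The ring's one double bond carries both groups from the triple bond: the methyl group stays on C1, next to O7, and the isopropyl group stays on C8, next to C2. The two isopropyl groups thus end up on neighbouring ring carbons.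

39 reactions that we have computed ourselves make up a card of this reaction's class: each, as drawn, a 1,3-dipolar cycloaddition of a sulfine (a thiocarbonyl oxide) to an alkyne, each with a path that joins its two ends; all of them pair a thiocarbonyl S-oxide with an internal alkyne, and vary in the group trans to the oxygen on the thiocarbonyl S-oxide's hydrogen-bearing carbon and in the group on the triple bond across from the methyl group. Energies are electronic energies at ωB97M-V/def2-TZVP//B3LYP-D3(BJ)/def2-SVP in the gas phase; a barrier counts from the separated molecules. The card's median barrier is 21.2 kcal/mol, and eight of ten of its barriers lie between 17.9 kcal/mol and 24.1 kcal/mol. The card's test on itself: each member is left out in turn and given the median of the others; the mean absolute error is 2.0 kcal/mol, and 49% of the estimates lie within two kcal/mol. The card's estimate for this reaction, made without it, comes to 21.2 kcal/mol. The barrier from the calculation itself is 22.3 kcal/mol. Among the card's barriers this one lies inside the span that holds eight of ten. The estimate came out 1.1 kcal/mol too low, a miss smaller than the card's mean error of 2.0 kcal/mol. At the saddle point, for C2-C8 the card's middle eight tenths run from 2.16 Å to 2.31 Å, the card's estimate is 2.28 Å, the calculated length 2.23 Å; for O7-C1 the card's middle eight tenths run from 2.09 Å to 2.28 Å, the card's estimate is 2.20 Å, the calculated length 2.20 Å. Judged by how far the bond changes have come, the transition state is early.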